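Which bonds, between which labelled atoms, have to be made and broken in `C1CC1[C:1](C1CC1)=[S+:3][O-:8].C[C:2]#[C:9]Br>>C[C:2]1=[C:9](Br)[C:1](C2CC2)(C2CC2)[S:3][O:8]1`?

The step drawn here, read from left to right, is a 1,3-dipolar cycloaddition of a sulfine (a thiocarbonyl oxide) to an alkyne.

Two bonds form: C1-C9 and O8-C2. Each joins an atom of the sulfine to an atom of the alkyne. The drawing shows no pair of atoms losing their connection outright. Two multiple bonds give up one bond each instead: C1-S3 drops to a single bond, and C9-C2 drops to a double bond.

What are the two molecules on the left? The sulfine `[O-:8][S+:3]=[C:1](C1CC1)C1CC1` is neutral overall and is drawn with separated formal charges, positive on S3 and negative on O8. Its reacting ends are C1 and O8, with S3 between them. The alkyne `C[C:2]#[C:9]Br` is a short open chain with its triple bond between C2 and C9.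

What sits at the reacting atoms? C1 bears two cyclopropyl groups, each a ring of three carbon atoms. C9, the partner of C1, bears a bromine atom. C2, the partner of O8, bears a methyl group. O8 carries no substituent.

What stands on the right? There is one molecule, `C[C:2]1=[C:9](Br)[C:1](C2CC2)(C2CC2)[S:3][O:8]1`. It holds a ring of five atoms, in which sulfur and oxygen are direct neighbours. It is drawn with no formal charge on S3 or O8.

In this class two molecules become one; for both reaction energies the reactant side's energy is taken off the product side's: a difference between the separate, relaxed molecules of the two sides; geometries, harmonic frequencies and energies are all computed at B3LYP-D3(BJ)/def2-SVP in the gas phase; 298.15 K, every species an ideal gas at 1 atm.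

The correction of this step is +15.8 kcal/mol: its reaction energy is -63.8 kcal/mol in electronic energy and -48.0 kcal/mol in free energy.

By itself the entropy term is +13.5 kcal/mol: of two molecules' translation and rotation only one molecule's is left in the product; the rest of the correction, +2.3 kcal/mol, is zero-point energy and thermal enthalpy.

Over all 22,021 computed steps in which two molecules become one, whatever their class, none larger than 28 non-hydrogen atoms, +18.1 kcal/mol is the median correction, and from +16.1 kcal/mol to +19.7 kcal/mol lie four in five; where no class is known, add 18.1 kcal/mol to the electronic reaction energy and keep a margin of 2.0 kcal/mol. The margin is too narrow for some kinds of joining, though, whose correction is only about 15 kcal/mol.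

Counting this class alone, 679 steps give a median correction of +17.8 kcal/mol, four in five between +16.3 kcal/mol and +19.2 kcal/mol; this step lies under that range.

The class's rule gives a further step's reaction energy in free energy as its electronic reaction energy plus 17.8 kcal/mol, give or take 1.5 kcal/mol, as far as that range reaches from the median; the margins told here describe the correction's spread, not the reaction energy's accuracy.

This step by the coarser rule: -45.7 kcal/mol, against -48.0 kcal/mol from the calculation, a gap of 2.3 kcal/mol, outside that rule's margin of 2.0 kcal/mol.

With the class known, -63.8 kcal/mol plus 17.8 kcal/mol comes to -46.0 kcal/mol, which leaves 2.0 kcal/mol to the computed -48.0 kcal/mol, outside the class's margin of 1.5 kcal/mol; on this step the class's rule is the closer of the two. A basis as small as def2-SVP describes oxidised sulfur poorly. This step's electronic reaction energy is better taken from ωB97M-V/def2-TZVP, which on the same geometries gives -54.6 kcal/mol.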